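`CN1CCN(CCCOc2ccc3c(c2)oc(=O)c([N+](=O)[O-])[c:5]3[O-:7])CC1.[CH3:6][Br:1]`

Student: How do I think through this step between the substrate and the bromomethane, and how high is its barrier? The source is the neural network potential OrbMol v2.

Tutor: Begin with the bonds O7-C6 and C6-Br1, and read them off the drawing: `CN1CCN(CCCOc2ccc3c(c2)oc(=O)c([N+](=O)[O-])[c:5]3[O-:7])CC1.[CH3:6][Br:1]>>CN1CCN(CCCOc2ccc3c(c2)oc(=O)c([N+](=O)[O-])[c:5]3[O:7][CH3:6])CC1.[Br-:1]`. O7-C6 forms and C6-Br1 breaks. The drawing shows an SN2 attack on an alkyl halide by an aryloxide.

Now look at the neighbours of the reacting atoms. C6 carries three hydrogens besides the bromine. O7 bears the formal negative charge in the substrate, and it is bonded to the ring carbon C5. The ring carbon next to C5 carries the nitro group, and the carbon beyond that one is the carbonyl carbon of the ring ester group. The ether side chain with its piperazine ring stands on the benzene ring.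

What is open? How long are the two reacting bonds at the transition state, what angle do O7, C6 and Br1 make there, and which partner gives electrons?

Set the three pictures side by side. The calculation has C6-Br1 measuring 1.95 Å at the reactant end of the path. Beside it, the optimised structure has O7-C6 at 1.85 Å and C6-Br1 at 2.56 Å at the transition state, with an angle O7-C6-Br1 of 173° at the transition state. The third picture has O7-C6 measuring 1.44 Å at the product end of the path.

How far has each bond changed? For this question, bond orders (Wiberg) and charges are from GFN2-xTB. The saddle point structure carries O7-C6 with a bond order of 0.45 at the transition state and C6-Br1 with a bond order of 0.44. And the bond that holds O7 to the ring? Here the calculation has C5-O7 with a bond order of 1.39.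

Which partner gives electrons? The substrate has given up charge at the transition state, and the bromomethane has taken up charge at the transition state.

Now the height of the step: the scale is gas-phase free energy (Grimme, 1 atm), and a barrier counts from the complex of the two partners, save where noted. The calculation gives this step a 26.2 kcal/mol barrier. Only one starting conformer was followed. The potential's model is ωB97M-V/def2-TZVPD.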